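What does the step `C[C@H:6](C=O)[CH2:2][N+:5](C)(C)[O-:7]>>C[C:6](C=O)=[CH2:2].C[N:5](C)[OH:7]` do to its bonds, and how high is its barrier?

H6-O7 has to form, H6-C6 has to break, C2-N5 has to break, and C6-C2 rises to a double bond. That makes one bond formed, two broken and one changed in order, all in the same step.

Now the reactant, read atom by atom. In `C[C@H:6](C=O)[CH2:2][N+:5](C)(C)[O-:7]`, C6 carries a methyl group, a formyl group, H6 and the methylene carbon C2. C2 is bonded to N5, and N5 carries two methyl groups and O7. As drawn, N5 bears a formal plus charge and O7 a formal minus charge, and the molecule is an amine oxide, neutral overall. C6 is a stereocentre. The chain of bonds from O7 runs through N5, C2 and C6 to H6. The reaction as drawn has a single reactant, and H6 passes from C6 to O7 inside this one molecule.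

Breaking C2-N5 gives two molecules. The one with C2 and C6 is the unsaturated aldehyde `[CH2:2]=[C:6](C)C=O`: C6 holds the methyl group, the formyl group and C2, C2 is a methylene end, and the new double bond stands next to the carbonyl group. C6 is no stereocentre there. The one with N5 and O7 is the hydroxylamine `C[N:5](C)[OH:7]`: N5 keeps both methyl groups, O7 holds the former H6, and both atoms are formally uncharged. In the transition state of this step, the carbonyl of the formyl group lies s-cis to the forming C6-C2 double bond.

How high is the saddle point that joins these structures?

No structure was relaxed in a solvent: each number there rests on single points at the gas-phase geometries and is set against the gas phase; energies are electronic, at B3LYP-D3(BJ)/def2-SVP, the barrier counted from the minimum at the reactant end of the path; 0.5 kcal/mol or less counts as about the same. For this step the calculation finds a barrier of 7.0 kcal/mol in the gas phase. The formyl group stays attached to C6 in both the reactant and the product. For acetonitrile, the conductor-like model raises the barrier by 2.0 kcal/mol; SMD raises it by 1.0 kcal/mol. For toluene, the conductor-like model raises the barrier by 1.2 kcal/mol; SMD raises it by 0.5 kcal/mol: the second counts as about the same as in the gas phase. In the conductor-like model the barrier comes out 0.8 kcal/mol higher in acetonitrile than in toluene. Charges are IAO charges. The named atoms as drawn are the methylene carbon C2, the carbon C6 that bears the methyl and formyl groups, the nitrogen N5, its oxygen O7 and the hydrogen H6 on C6; at them H6-O7 forms, H6-C6 breaks, C2-N5 breaks and C6-C2 rises to a double bond. At the transition state the named atoms bear about as much charge, signs aside, as at the reactant end of the path. Take 100 steps computed alike whose named atoms bear about as much charge, signs aside, at the transition state: acetonitrile in the conductor-like model lowers the barrier in 54 of them, leaves it about the same in 33 and raises it in 13; this step is among the 13 with the higher barrier; in SMD acetonitrile raises this step's barrier.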